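Start with the groups on the reacting atoms, as drawn: `COC(C)(C)[CH:9]=[O+:5][BH3-:4]>>COC(C)(C)[CH2:9][O:5][BH2:4]`. The step drawn here, read from left to right, is a hydride shift from boron to carbon in the Lewis adduct of a borane and a carbonyl compound. In the reactant, C9 carries one hydrogen and is joined to a carbon that bears two methyl groups and a methoxy group. O5 links C9 to B4, with a double bond to C9 and a formal plus charge. B4 carries H4 and two further hydrogens, and it has a formal minus charge. H4 passes from B4 to C9: the H4-C9 bond forms and the B4-H4 bond breaks. C9-O5 drops to a single bond. The product is a neutral molecule with no formal charge on O5 or B4. Its C9 is a methylene carbon between O5 and the substituted carbon, and its B4 has two hydrogens.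

Barriers are heights above the reactant at its lowest located minimum; the structures are the gas-phase ones throughout, and a solvent model is laid on them in single-point calculations; the barriers told here are electronic energies, all at B3LYP-D3(BJ)/def2-SVP. This step has a barrier of 14.8 kcal/mol in the gas phase and one of 16.6 kcal/mol in a conductor-like polarizable continuum model of toluene, and the shift is +1.8 kcal/mol. Among the steps counted for the class, 257 in all, the same change of medium shifts the barrier by +1.5 kcal/mol in the median, and by +1.1 kcal/mol to +1.9 kcal/mol in eight of ten; this step is one of the counted; it lies within that span. If a further step of this class is in question, to get the barrier in the conductor-like model of toluene, add 1.5 kcal/mol to the one in the gas phase; the margin on that is 0.4 kcal/mol, the span's greatest distance from the median; the margin takes up the spread of the shift: how near a continuum model comes to a real solvent is another matter. On the present step 14.8 kcal/mol plus 1.5 kcal/mol comes out at 16.3 kcal/mol, and the calculation in the conductor-like model of toluene has 16.6 kcal/mol, so that 0.3 kcal/mol lies between the two, inside the margin; without the 1.5 kcal/mol of the rule the gap is 1.8 kcal/mol.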